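I start with the groups beside each axis, the atoms that must slide past each other. First comes `C(F)(F)(c1c[cH:5][c:4]([c:6](c1)C(F)(F)F)-[c:7]1[cH:1]cs[c:8]1/[CH:3]=N/NC[C@@H]1CNC[C@@H](C1)C(O)=O)F`, case A. A thiophene ring meets a benzene ring at C7-C4. Of the four atoms beside the axis of case A, C8 bears an alkene or imine carbon, C1 bears a hydrogen, C6 bears a trifluoromethyl group and C5 bears a hydrogen. A second trifluoromethyl group sits opposite C4, and the imine carbon on C8 leads through a hydrazone chain to a piperidine ring with a carboxylic acid.

Next comes `[c:12]1(-[c:9]2[cH:13]cc([n:10]2CC[C@H]2OC(C[C@H](O)C2)=O)C(C)C)[cH:16]ccc[c:14]1[O:15]C(C)C`, case B. A benzene ring meets a pyrrole ring at C12-C9. Around C12-C9 of case B, C14 bears an ether oxygen, C16 bears a hydrogen, N10 bears a methylene carbon and C13 bears a hydrogen. An isopropyl group sits on O15, and another sits on the pyrrole carbon on the far side of N10. The chain from N10 runs to a lactone ring with a hydroxyl group.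

Then I draw `C=C[CH2:19][n:20]1c(=O)c2c([cH:24][c:23]1-[c:18]1[cH:21]c(OC)c(c[c:22]1[CH:25]=C)OC)cccc2`, case C. An isoquinolone meets a benzene ring at C23-C18. Next to the axis of case C, C22 bears an alkene or imine carbon, C21 bears a hydrogen, N20 bears a methylene carbon and C24 bears a hydrogen. C25 starts a vinyl group, an allyl group sits on N20, a carbonyl group lies on the other side of N20, and the benzene ring carries methoxy groups.

In each the step is a biaryl-type turn through the plane. How do the barriers rank? The neural network potential OrbMol v2 produced both geometries and energies. I walk the thiophene compound through its turn. At the saddle point C8 of case A faces C5 and C1 faces C6. Before the turn the angle between the two ring planes of case A is about 75°, at the transition state 4°, after the turn about 75°. At the transition state, where C8 of case A meets C5, H3···H5 is down to 1.95 Å. Counting starts at the starting form, with gas-phase electronic energy. I read off a climb of 15.9 kcal/mol to the saddle point for case A. One starting conformer of each molecule was followed. The end minus the start of case A comes to 0.8 kcal/mol, and the two count as level. Each molecule has one located saddle point here, and more may exist.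

Now the pyrrole compound. In the flat form of case B C14 lines up with C13, and C16 with N10. Before the turn the twist of one ring against the other of case B is about 85°, at the saddle point 1°, after the turn about 65°. At the saddle point, where C14 of case B meets C13, O15···H13 is down to 2.09 Å. I get a saddle point 9.4 kcal/mol above the start for case B. The step of case B ends 3.2 kcal/mol above its start. The potential imitates ωB97M-V with def2-TZVPD.

Last comes the isoquinolone. In the flat form of case C N20 lines up with C21, and C24 with C22. The twist of one ring against the other of case C is about 90° before the turn, 13° at the saddle point and about 80° after the turn. The group joined through C22-C25 of case C turns as well. At the transition state, where N20 of case C meets C21, H19···H21 is down to 1.84 Å. I arrive at a saddle point 22.7 kcal/mol above the start for case C. Counted from the start, the final form of case C is 1.2 kcal/mol higher. The barriers rise in the order case B, case A, case C. I look back at the drawings, and each carries its own set of groups. These are different molecules, so a gap in barrier need not come from the axis alone.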